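The bonds we have to make stand in `c1cncc([N+:2]#[C-:7])c1.Cl[c:8]1[n:3][n:11][c:4](Cl)[n:10][n:5]1>>Cl[C@:8]12[C:7](=[N:2]c3cccnc3)[C@:4](Cl)([N:11]=[N:3]1)[N:10]=[N:5]2`: C7-C8 and C7-C4. Both new bonds end on C7, the isocyanide carbon, which is joined to N2, and N2 carries the pyridine ring. C8 and C4 are the two ring carbons of the tetrazine, each with a chlorine, linked through N3 and N11 on one side and through N5 and N10 on the other. As drawn, no bond breaks. C7 comes to bridge C8 and C4. Around the ring, C8-N5, C8-N3, N10-C4 and C4-N11 each drop to a single bond, while N5-N10 and N11-N3 each rise to a double bond. C7-N2 drops to a double bond. The step drawn here, read from left to right, is a [4+1] cycloaddition of an isocyanide to a 1,2,4,5-tetrazine.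

How high does the saddle point stand above the two molecules, and how far does that number differ from one level to the next? The saddle point and the minima on both sides are optimised at B3LYP-D3(BJ)/def2-SVP in the gas phase, and every other level we name is a single point on those geometries. Unless the sentence names something else, read every energy as electronic energy at B3LYP-D3(BJ)/def2-SVP in the gas phase and every barrier as measured from the separated molecules.

For the step on the board the calculation finds a barrier that comes to 10.5 kcal/mol above the separated molecules, in electronic energy at B3LYP-D3(BJ)/def2-SVP in the gas phase. Our first single point delivers a barrier that comes to 16.3 kcal/mol above the separated molecules, in electronic energy at B3LYP/def2-SVP//B3LYP-D3(BJ)/def2-SVP in the gas phase. The next one brings a barrier that comes to 11.0 kcal/mol above the separated molecules, in electronic energy at M06-2X/6-31G(d)//B3LYP-D3(BJ)/def2-SVP in the gas phase. Its partner with the other basis set yields a barrier that comes to 12.3 kcal/mol above the separated molecules, in electronic energy at M06-2X/6-311+G(d,p)//B3LYP-D3(BJ)/def2-SVP in the gas phase. Then we write down a barrier that comes to 8.4 kcal/mol above the separated molecules, in electronic energy at PBE0-D3(BJ)/def2-TZVP//B3LYP-D3(BJ)/def2-SVP in the gas phase. The last single point leaves us with a barrier that comes to 16.4 kcal/mol above the separated molecules, in electronic energy at ωB97X-D/def2-TZVP//B3LYP-D3(BJ)/def2-SVP in the gas phase.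

Now the two sides of the step, product against reactants, in the same order. We start from a reaction energy of -5.7 kcal/mol between the separate, relaxed molecules of the two sides, in electronic energy at B3LYP-D3(BJ)/def2-SVP in the gas phase. The first single point returns a reaction energy of 2.2 kcal/mol between the separate, relaxed molecules of the two sides, in electronic energy at B3LYP/def2-SVP//B3LYP-D3(BJ)/def2-SVP in the gas phase. Next on the board goes a reaction energy of -7.4 kcal/mol between the separate, relaxed molecules of the two sides, in electronic energy at M06-2X/6-31G(d)//B3LYP-D3(BJ)/def2-SVP in the gas phase. Its partner supplies a reaction energy of -5.5 kcal/mol between the separate, relaxed molecules of the two sides, in electronic energy at M06-2X/6-311+G(d,p)//B3LYP-D3(BJ)/def2-SVP in the gas phase. After that we note a reaction energy of -12.0 kcal/mol between the separate, relaxed molecules of the two sides, in electronic energy at PBE0-D3(BJ)/def2-TZVP//B3LYP-D3(BJ)/def2-SVP in the gas phase. We finish this column with a reaction energy of -4.3 kcal/mol between the separate, relaxed molecules of the two sides, in electronic energy at ωB97X-D/def2-TZVP//B3LYP-D3(BJ)/def2-SVP in the gas phase.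

Back to the barrier, and now we set each level against the one that made the geometries. At B3LYP-D3(BJ)/def2-SVP, in electronic energy, the D3(BJ) dispersion term lowers the barrier, counted from the separated molecules, by 5.8 kcal/mol. We stay with the pair that shares one functional and take its two basis sets in turn. From B3LYP-D3(BJ)/def2-SVP to M06-2X/6-31G(d)//B3LYP-D3(BJ)/def2-SVP the barrier, counted from the separated molecules, moves by 0.5 kcal/mol: the two values count as about the same; both barriers are in electronic energy in the gas phase. With the second basis set, from B3LYP-D3(BJ)/def2-SVP to M06-2X/6-311+G(d,p)//B3LYP-D3(BJ)/def2-SVP the barrier, counted from the separated molecules, rises by 1.8 kcal/mol; both barriers are in electronic energy in the gas phase. Two levels remain on the board. From B3LYP-D3(BJ)/def2-SVP to PBE0-D3(BJ)/def2-TZVP//B3LYP-D3(BJ)/def2-SVP the barrier, counted from the separated molecules, falls by 2.1 kcal/mol; both barriers are in electronic energy in the gas phase. To close, from B3LYP-D3(BJ)/def2-SVP to ωB97X-D/def2-TZVP//B3LYP-D3(BJ)/def2-SVP the barrier, counted from the separated molecules, rises by 5.9 kcal/mol; both barriers are in electronic energy in the gas phase.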